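What has to be made and what has to be broken to get from one side to the other of `CC(=O)[N:6]=[S@:4](CC#N)[CH2:5][C:8](C)=[CH2:2]>>CC(=O)[N:6]([CH2:2][C:8](C)=[CH2:5])[S:4]CC#N`?

C2-N6 has to be made, and C5-S4 has to be broken. The step drawn here, read from left to right, is a [2,3] rearrangement of an allyl sulfilimine to an N-allyl sulfenamide.

Take the left side. The sulfilimine has its sulfur, S4, joined to three partners: the nitrogen N6, the carbon of a cyanomethyl group, and C5, a methylene carbon of the allyl chain. The link between S4 and N6 is drawn double. N6 also carries an acetyl group. From C5 the chain runs to C8, which bears a methyl group, and ends at C2, a methylene end, double-bonded to C8.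

Now the right side. In the sulfenamide, N6 has three partners: the carbonyl carbon of the acetyl group, S4 and C2. S4 has two partners, N6 and the cyanomethyl carbon, and its link to N6 is drawn single. In the chain, C8-C5 rises to a double bond and C2-C8 drops to a single bond. C5 is now the methylene end, and C8 still bears its methyl group.

Each reaction energy is taken between the reactant and the product, each at its lowest located minimum; the two levels differ in how the energy is computed, not in the structures: the geometries are those of B3LYP-D3(BJ)/def2-SVP; all energies are electronic energies in the gas phase. From B3LYP-D3(BJ)/def2-SVP to B3LYP-D3(BJ)/def2-TZVP this step's reaction energy goes from -27.6 kcal/mol to -19.0 kcal/mol; the shift is +8.6 kcal/mol. For this class (70 counted steps), the median shift is +8.7 kcal/mol and eight of ten fall between +7.9 kcal/mol and +9.6 kcal/mol; this step, one of those counted, lies inside that span. For a further step in this class, its reaction energy at B3LYP-D3(BJ)/def2-SVP plus 8.7 kcal/mol stands for the one at B3LYP-D3(BJ)/def2-TZVP, allowing 0.9 kcal/mol, as far as that span reaches from the median; the margin is on the shift between the two levels alone, not on how accurate either level is. On this step: -27.6 kcal/mol plus 8.7 kcal/mol gives -18.9 kcal/mol; the value computed at B3LYP-D3(BJ)/def2-TZVP is -19.0 kcal/mol; the difference, 0.1 kcal/mol, is inside the margin; the rule aside, 8.6 kcal/mol separates the value at B3LYP-D3(BJ)/def2-SVP from the value at B3LYP-D3(BJ)/def2-TZVP.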